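Let us start with what stands on the board: `C[Si](C)(C)[C:2]#[N+:9][O-:1].Cl[CH:7]=[CH2:6]>>C[Si](C)(C)[C:2]1=[N:9][O:1][C@@H:7](Cl)[CH2:6]1`. The trimethylsilyl group sits on C2, the carbon end of the nitrile oxide, and C2 is joined to N9, which carries the formal positive charge. O1 is the other end of that chain and carries the formal negative charge. On the alkene the chlorine sits on C7, and C6 is a bare methylene end. As drawn, from left to right, this step is a 1,3-dipolar cycloaddition of a nitrile oxide to an alkene. Two bonds form, C2-C6 and O1-C7, and C6-C7 drops to a single bond. In the product C2 keeps the silyl group and is doubly bonded to N9, while C7 keeps the chlorine in a five-membered ring.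

What height should we give the climb from these drawings alone? The forecaster expected the trimethylsilyl group to raise the barrier through contact with the approaching alkene. It reasoned that the chlorine would not activate the alkene strongly. It thought that this alkene would behave like a plain terminal alkene. It expected the usual gas-phase climb of a nitrile oxide onto an unactivated alkene. It reasoned that gaining two strong single bonds at the cost of two pi bonds should make the step exothermic.

To put a number on the climb we need a convention: unless the sentence names something else, read every energy as electronic energy at ωB97M-V/def2-TZVP on geometries from B3LYP-D3(BJ)/def2-SVP in the gas phase and every barrier as measured from the separated molecules. The calculation places the saddle point at a barrier of 19.9 kcal/mol at ωB97M-V/def2-TZVP//B3LYP-D3(BJ)/def2-SVP in the gas phase, in electronic energy, above the separated molecules. The blind forecast of 15.0 kcal/mol for the barrier in electronic energy above the separated molecules at ωB97M-V/def2-TZVP//B3LYP-D3(BJ)/def2-SVP in the gas phase was 4.9 kcal/mol too low.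

Where do we count from? Move the zero to the reactant end of the path and we read a barrier of 25.0 kcal/mol at ωB97M-V/def2-TZVP//B3LYP-D3(BJ)/def2-SVP in the gas phase, in electronic energy, above the complex of the two partners. Counted from the complex of the two partners the barrier in electronic energy at B3LYP-D3(BJ)/def2-SVP in the gas phase is 7.8 kcal/mol higher than counted from the separated molecules. One caution: in a basis of this size each partner borrows the other's basis functions once the two are close, which lowers the complex and the transition state by a few kcal/mol against the separated molecules (basis-set superposition).

Now we keep the structures and change the method. One set of structures, the saddle point and the minima on both sides as optimised at B3LYP-D3(BJ)/def2-SVP, gives a barrier in electronic energy above the separated molecules in the gas phase of 15.2 kcal/mol at B3LYP-D3(BJ)/def2-SVP, 20.5 kcal/mol at B3LYP/6-31G(d), 20.0 kcal/mol at M06-2X/6-311+G(d,p), 19.2 kcal/mol at ωB97X-D/def2-SVP and 19.9 kcal/mol at ωB97M-V/def2-TZVP. Let us take the pairs one at a time. Set against B3LYP-D3(BJ)/def2-SVP, B3LYP/6-31G(d)//B3LYP-D3(BJ)/def2-SVP raises the barrier, counted from the separated molecules, by 5.3 kcal/mol; both barriers are in electronic energy in the gas phase. The next pair goes the same way on our board: set against B3LYP-D3(BJ)/def2-SVP, M06-2X/6-311+G(d,p)//B3LYP-D3(BJ)/def2-SVP raises the barrier, counted from the separated molecules, by 4.8 kcal/mol; both barriers are in electronic energy in the gas phase. The third pair completes the list: set against B3LYP-D3(BJ)/def2-SVP, ωB97X-D/def2-SVP//B3LYP-D3(BJ)/def2-SVP raises the barrier, counted from the separated molecules, by 4.0 kcal/mol; both barriers are in electronic energy in the gas phase.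

Continuum solvent is the last thing we try on this saddle point. We begin with acetonitrile: going from the gas phase to a conductor-like polarizable continuum model of acetonitrile at B3LYP-D3(BJ)/def2-SVP, in electronic energy, moves the barrier, counted from the separated molecules, by 0.4 kcal/mol: the two values count as about the same. The second model of that solvent reads alike on the board: going from the gas phase to the SMD (solvation model based on density) continuum model of acetonitrile at B3LYP-D3(BJ)/def2-SVP, in electronic energy, moves the barrier, counted from the separated molecules, by 0.6 kcal/mol: the two values count as about the same. Then we turn to toluene: going from the gas phase to a conductor-like polarizable continuum model of toluene at B3LYP-D3(BJ)/def2-SVP, in electronic energy, moves the barrier, counted from the separated molecules, by 0.3 kcal/mol: the two values count as about the same. Its second model closes the round: going from the gas phase to the SMD (solvation model based on density) continuum model of toluene at B3LYP-D3(BJ)/def2-SVP, in electronic energy, moves the barrier, counted from the separated molecules, by 0.1 kcal/mol: the two values count as about the same.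

Where does the step lead? Our optimised structures carry a reaction energy of -24.4 kcal/mol at B3LYP-D3(BJ)/def2-SVP in the gas phase, in electronic energy, between the minima at the two ends of the path. The path shows a reaction energy of -32.8 kcal/mol at ωB97M-V/def2-TZVP//B3LYP-D3(BJ)/def2-SVP in the gas phase, in electronic energy, between the minima at the two ends of the path. The step has a reaction energy of -37.8 kcal/mol at ωB97M-V/def2-TZVP//B3LYP-D3(BJ)/def2-SVP in the gas phase, in electronic energy, between the separate, relaxed molecules of the two sides. The blind forecast of -45.0 kcal/mol for the reaction energy in electronic energy between the separate, relaxed molecules of the two sides at ωB97M-V/def2-TZVP//B3LYP-D3(BJ)/def2-SVP in the gas phase was 7.2 kcal/mol too low.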